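Student: What sits around the reacting atoms of this bicyclic compound, and which bonds change between them?

Tutor: Start from the drawing: `CO[C@H]1[C@H](C=O)[C@H:8]2[C:3](=O)[O:2][C@@H:7]1[CH:1]=[CH:6]2>>O=[C:3]=[O:2].CO[C@H]1[C@H](C=O)[CH:8]=[CH:6][CH:1]=[CH:7]1`. The step drawn here, read from left to right, is a retro-Diels-Alder loss of carbon dioxide from the bicyclic adduct of a 2-pyrone and an alkene. C7 and C8 are the two bridgeheads of the reactant, and each carries one hydrogen. C7 bears the ring oxygen O2 and is bonded to a ring carbon with a methoxy group. C8 bears the carbonyl carbon C3 and is bonded to a ring carbon with a formyl group. A third link joins the bridgeheads: the double bond between C1 and C6, with C1 on C7 and C6 on C8. Two bonds break, C8-C3 and C7-O2, and O2-C3 rises to a double bond in carbon dioxide. In the other product, a cyclohexadiene, C8-C6 rises to a double bond, C1-C7 rises to a double bond, and C6-C1 drops to a single bond.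

Each barrier stands above the reactant at its lowest located minimum; a solvent model enters by single points alone, on the geometries optimised in the gas phase; all barriers rest on electronic energies from B3LYP-D3(BJ)/def2-SVP. The barrier of this step is 31.8 kcal/mol in a conductor-like polarizable continuum model of acetonitrile, 32.1 kcal/mol in the SMD (solvation model based on density) continuum model of acetonitrile; the shift with the change of model is +0.3 kcal/mol. In the class as counted, 400 steps, a median shift of +0.3 kcal/mol is found, and a span of +0.1 kcal/mol to +0.4 kcal/mol for eight of ten; this step belongs to those counted and lies within that span. For a further step that belongs to this class, to get the barrier in the SMD model of acetonitrile, add 0.3 kcal/mol to the one in the conductor-like model of acetonitrile, the margin being 0.2 kcal/mol, the span's greatest distance from the median; what the margin covers is the shift's spread among the counted steps, not a model's error; the margin of this class is larger than half of its median shift (0.2 kcal/mol against 0.3 kcal/mol): in eight of ten counted steps the barrier shifts the same way, by +0.1 kcal/mol at one end and +0.4 kcal/mol at the other. For the step at hand, 31.8 kcal/mol plus 0.3 kcal/mol gives 32.1 kcal/mol, the very value computed in the SMD model of acetonitrile, to the tenth; had nothing been added, 0.3 kcal/mol would lie between the two. On the same geometries the more reliable ωB97M-V/def2-TZVP puts this step's gas-phase barrier 7.8 kcal/mol higher than B3LYP-D3(BJ)/def2-SVP does.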